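How high is the barrier for this one step, and where does the step come out? As drawn: `c1cccc(-n2nc(-c3ccccc3)c3c(-c4ccc(O)cc4)c(C#N)c(nc23)-[c:5]2scc[cH:8]2)c1.[CH3:6]>>c1c(cccc1)-c1nn(-c2ccccc2)c2c1c(-c1ccc(O)cc1)c(c([C:5]1[C@@H:8](C=CS1)[CH3:6])n2)C#N`

The step is an addition of a small carbon radical to a carbon of a five-membered aromatic ring.

Reading the drawing, note to self: one bond forms, C8-C6, between the methyl radical carbon and the ring carbon C8, which carries a hydrogen on both sides of the arrow. As drawn, nothing breaks. Next door sits C5, bonded to sulfur, to C8 and to a carbon of the six-membered nitrogen ring. That ring carbon has the ring nitrogen on one side and a carbon bearing the cyano group on the other. In the product, C5-C8 turns into a single bond, and C5 is drawn as the radical centre, beside sulfur. C8 becomes a stereocentre.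

Open questions. How far apart are C8 and C6 in the transition state? What length does the ring bond C5-C8 have there?

The computed saddle point has C8-C6 at 2.29 Å in the transition structure, with a C5-C8 distance of 1.39 Å in the transition structure. What do I set that ring bond beside? The calculation finds C5-C8 at 1.37 Å at the start of the path, against C5-C8 measuring 1.51 Å at the product end of the path. The new bond itself comes out with C8-C6 of length 1.54 Å at the end of the path.

Now the energies. For these, gas-phase electronic energy is meant, counted from the isolated molecules. Both geometries and energies were computed with OrbMol v2 (a neural network potential).

How high is the climb? The computation finds a barrier of 5.7 kcal/mol. And the balance of the whole step? The computed answer is a reaction energy that comes to -27.0 kcal/mol between the separate, relaxed molecules of both sides. The path was traced from a single starting conformer. The potential mimics ωB97M-V in def2-TZVPD. One shift fitted to DFT on steps of this kind raised the energy of the separated reactants by four tenths of a kcal/mol.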